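`FC(F)(F)[C@:4]([CH:8]=[O:6])([O-:1])[C:9](F)(F)F`

C4 carries the oxide oxygen O1 and two trifluoromethyl groups, one of them attached through C9. It is also joined to C8, the carbon of an aldehyde group whose oxygen is O6. The reaction as drawn is `FC(F)(F)[C@:4]([CH:8]=[O:6])([O-:1])[C:9](F)(F)F>>FC(F)(F)[C:4]([C@@H:8]([O-:6])[C:9](F)(F)F)=[O:1]`. The step drawn here, read from left to right, is an alpha-ketol rearrangement of an alkoxide, a carbon group passing from the carbinol carbon to the carbonyl carbon. Comparing the two sides, C9-C8 forms and C4-C9 breaks. O1-C4 rises to a double bond, and C8-O6 drops to a single bond. The formal negative charge stands on O1 on the left and on O6 on the right. C8 keeps its hydrogen, and C4 keeps its second trifluoromethyl group.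

How high is the saddle point between these two structures? Does the height remain one number when the starting point of the count changes, or when another level of theory is applied to the same geometries? And where does the step end relative to its start?

An answer needs a convention. The level is ωB97M-V/def2-TZVP//B3LYP-D3(BJ)/ma-def2-SVP (with p functions on hydrogen) in a conductor-like polarizable continuum model of water and the energies are given in electronic energy, unless something else is named; a barrier is counted from the reactant at its lowest located minimum; the geometries were optimised in that medium too. The calculation gives a barrier of 29.1 kcal/mol in electronic energy above the reactant at its lowest located minimum at ωB97M-V/def2-TZVP//B3LYP-D3(BJ)/ma-def2-SVP (with p functions on hydrogen) in a conductor-like polarizable continuum model of water. Only one molecule reacts here, so the count involves no separated partners. The path itself begins at a minimum, and that minimum is a starting point of its own. From it, the computed path has a barrier of 29.1 kcal/mol in electronic energy above the minimum at the reactant end of the path at ωB97M-V/def2-TZVP//B3LYP-D3(BJ)/ma-def2-SVP (with p functions on hydrogen) in a conductor-like polarizable continuum model of water.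

What do other levels of theory give for the same saddle point? Keeping the structures of the saddle point and of the minima on both sides as B3LYP-D3(BJ)/ma-def2-SVP (with p functions on hydrogen) gave them, the barrier in electronic energy above the reactant at its lowest located minimum in a conductor-like polarizable continuum model of water is 24.4 kcal/mol at B3LYP-D3(BJ)/ma-def2-SVP (with p functions on hydrogen), 29.5 kcal/mol at M06-2X/def2-TZVP, 26.3 kcal/mol at PBE0-D3(BJ)/def2-TZVP and 29.1 kcal/mol at ωB97M-V/def2-TZVP.

The last question concerns the far end of the path. The step shows a reaction energy of 5.6 kcal/mol in electronic energy between the minima at the two ends of the path at ωB97M-V/def2-TZVP//B3LYP-D3(BJ)/ma-def2-SVP (with p functions on hydrogen) in a conductor-like polarizable continuum model of water. The path also carries a reaction energy of 4.1 kcal/mol in electronic energy between the minima at the two ends of the path at B3LYP-D3(BJ)/ma-def2-SVP (with p functions on hydrogen) in a conductor-like polarizable continuum model of water.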